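The question: for the step `C[C:7]([CH3:6])=[C:9](C)/[CH:1]=[N:8]/c1cccc(Cl)c1>>C[C:7](=[CH2:6])/[C:9](C)=[CH:1]\[NH:8]c1cccc(Cl)c1`, how high is the barrier, and how far does that number differ from level to level on one set of optimised structures?

Begin with the left-hand structure. C7 carries two methyl groups, and one of them is C6 with its hydrogen H6. C7 is doubly bonded to C9, which bears a third methyl group and C1. C1 carries one hydrogen and is doubly bonded to N8, and N8 bears a phenyl ring with a chlorine atom meta to the nitrogen. The chain C6, C7, C9, C1, N8 therefore links the carbon that gives up H6 to the nitrogen that takes it. In the right-hand structure the former H6 stands on N8, C6 is a methylene end on C7, and the double bonds lie elsewhere along the chain. H6-N8 forms and H6-C6 breaks. C6-C7 rises to a double bond, C7-C9 drops to a single bond, C9-C1 rises to a double bond, and C1-N8 drops to a single bond. The step drawn here, read from left to right, is a [1,5] sigmatropic shift of hydrogen from a methyl group, cis to the imine carbon and facing the lone pair of nitrogen, to the nitrogen of a 1-azadiene, giving a dienamine.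

The drawings leave the energies open. The saddle point and the minima on both sides were optimised at B3LYP-D3(BJ)/def2-SVP in the gas phase, and every other level here is a single point on those geometries. What does going from the geometry's own level to each of the others do to the barrier? What barrier stands at each level, and what reaction energy? Throughout, energies are given in electronic energy at B3LYP-D3(BJ)/def2-SVP in the gas phase and a barrier is counted from the reactant at its lowest located minimum, unless something else is named.

Take the shifts in pairs of levels that share a basis set, beginning with B3LYP/6-31G(d) and B3LYP-D3(BJ)/6-31G(d). With B3LYP-D3(BJ)/def2-SVP as the reference, B3LYP/6-31G(d)//B3LYP-D3(BJ)/def2-SVP gives a barrier, counted from the reactant at its lowest located minimum, that is 4.6 kcal/mol higher, in electronic energy in the gas phase. With B3LYP-D3(BJ)/def2-SVP as the reference, B3LYP-D3(BJ)/6-31G(d)//B3LYP-D3(BJ)/def2-SVP gives a barrier, counted from the reactant at its lowest located minimum, that is 3.8 kcal/mol higher, in electronic energy in the gas phase. The second pair is PBE0-D3(BJ)/def2-TZVP and ωB97X-D/def2-TZVP. With B3LYP-D3(BJ)/def2-SVP as the reference, PBE0-D3(BJ)/def2-TZVP//B3LYP-D3(BJ)/def2-SVP moves the barrier, counted from the reactant at its lowest located minimum, by no more than 0.2 kcal/mol, in electronic energy in the gas phase: the two values count as about the same. With B3LYP-D3(BJ)/def2-SVP as the reference, ωB97X-D/def2-TZVP//B3LYP-D3(BJ)/def2-SVP gives a barrier, counted from the reactant at its lowest located minimum, that is 3.7 kcal/mol higher, in electronic energy in the gas phase.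

Now the barriers themselves, in the same order of levels, with the geometry's own level in front. On the geometries optimised at B3LYP-D3(BJ)/def2-SVP, the saddle point's and those of the minima on both sides, the barrier in electronic energy above the reactant at its lowest located minimum in the gas phase comes to 26.3 kcal/mol at B3LYP-D3(BJ)/def2-SVP, 30.9 kcal/mol at B3LYP/6-31G(d), 30.1 kcal/mol at B3LYP-D3(BJ)/6-31G(d), 26.5 kcal/mol at PBE0-D3(BJ)/def2-TZVP and 30.0 kcal/mol at ωB97X-D/def2-TZVP.

The last question concerns the two ends of the step, the structure with H6 on C6 and the structure with the former H6 on N8. The geometry's own level gives a 2.5 kcal/mol reaction energy at B3LYP-D3(BJ)/def2-SVP in the gas phase, in electronic energy, between the reactant and the product, each at its lowest located minimum. The first single point gives a 7.5 kcal/mol reaction energy at B3LYP/6-31G(d)//B3LYP-D3(BJ)/def2-SVP in the gas phase, in electronic energy, between the reactant and the product, each at its lowest located minimum. Its partner with the same basis set gives a 6.8 kcal/mol reaction energy at B3LYP-D3(BJ)/6-31G(d)//B3LYP-D3(BJ)/def2-SVP in the gas phase, in electronic energy, between the reactant and the product, each at its lowest located minimum. The third single point gives a 2.9 kcal/mol reaction energy at PBE0-D3(BJ)/def2-TZVP//B3LYP-D3(BJ)/def2-SVP in the gas phase, in electronic energy, between the reactant and the product, each at its lowest located minimum. The fourth gives a 3.0 kcal/mol reaction energy at ωB97X-D/def2-TZVP//B3LYP-D3(BJ)/def2-SVP in the gas phase, in electronic energy, between the reactant and the product, each at its lowest located minimum.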